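The question is what happens, bond by bond, along the path of the step `[CH2:1]=[S+:3][O-:7].CN(C)C(=O)[C:9]#[CH:6]>>CN(C)C(=O)[C:9]1=[CH:6][CH2:1][S:3][O:7]1`.

The answer starts with the drawing. C1 is a methylene carbon with two hydrogens, and it is double-bonded to S3. S3 bears the positive formal charge and is joined to O7, a terminal oxygen that bears the negative one. The chain C1, S3, O7 therefore offers two ends, a carbon and an oxygen, with the sulfur between them. In the other partner, C6 is the terminal alkyne carbon and carries one hydrogen. C9, at the other end of the triple bond, carries the carbonyl carbon of the dimethylamide group, so the amide stands directly on a reacting atom.

The drawn product pairs these ends in one way: C1 is bonded to C6, the carbon with the hydrogen, and O7 is bonded to C9, the carbon with the amide. Two bonds form, C1-C6 and O7-C9, and a ring of five atoms closes, running C1, S3, O7, C9, C6. C1-S3 drops to a single bond. C6-C9 is drawn triple on the left and double on the right. S3 stays bonded to C1 and to O7, the formal charges are gone, and the dimethylamide group stays on C9 as a substituent of the ring.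

The step drawn here, read from left to right, is a 1,3-dipolar cycloaddition of a sulfine (a thiocarbonyl oxide) to an alkyne.

For what comes now, unless something else is named, an energy here is an electronic energy at B3LYP-D3(BJ)/def2-SVP in the gas phase, and a barrier is counted from the complex of the two partners. In the same way, by bond order is meant the Wiberg bond order in the IAO basis, by charge the IAO charge.

Where does the transition state lie? The transition state lies at 30% of the stretch of the path in which the bonds change. The atoms to look at there are C1 with C6 and O7 with C9: at 30% of the stretch of the path in which the bonds change the electronic energy at B3LYP-D3(BJ)/def2-SVP in the gas phase is 19.4 kcal/mol above the complex of the two partners, with C1-C6 at 2.08 Å (bond order 0.41), O7-C9 at 2.43 Å (0.20).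

Which of the two new bonds has come further at the transition state? At the transition state, C1-C6 is further along than O7-C9. Judged by how far the bond changes have come, the transition state is early.

How high is the barrier? This step has a barrier in electronic energy above the complex of the two partners at B3LYP-D3(BJ)/def2-SVP in the gas phase that comes to 19.4 kcal/mol. Right beside it stands a barrier in electronic energy above the complex of the two partners at ωB97M-V/def2-TZVP//B3LYP-D3(BJ)/def2-SVP in the gas phase that comes to 26.7 kcal/mol.

Do the two bonds change together or one after the other? Along the path O7-C9 lags behind C1-C6. In numbers, C1-C6 is half changed at 35% of the stretch of the path in which the bonds change, and O7-C9 is half changed at 62% of that stretch. The path has a single stage.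

The pairs C1 with C6 and O7 with C9 come up once more in the ring-closing stretch: at 98% of the stretch of the path in which the bonds change the electronic energy at B3LYP-D3(BJ)/def2-SVP in the gas phase is 39.6 kcal/mol below the complex of the two partners, with C1-C6 at 1.53 Å (bond order 1.01), O7-C9 at 1.48 Å (0.95). The point at 98% of that stretch is not the path's end: its energy stands 15.2 kcal/mol above the minimum at the product end of the path. The calculation gives a -54.8 kcal/mol reaction energy in electronic energy between the minima at the two ends of the path at B3LYP-D3(BJ)/def2-SVP in the gas phase. A basis as small as def2-SVP describes oxidised sulfur poorly. B3LYP-D3(BJ)/def2-SVP puts this step's reaction energy too low: on the same geometries ωB97M-V/def2-TZVP gives -44.3 kcal/mol.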